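How high is the barrier when one aromatic ring of this molecule turns past the other about the single bond that joins them? The structure is drawn here: `[c:9]1(-[c:4]2[cH:1]ccc3n(c(=O)[o:3][c:7]32)CC(O)=O)[c:6](cc(c[cH:10]1)OC)[O:2]C`. A neural network potential named OrbMol v2 gave energies and geometries. The moving part is the bond C4-C9, which links the two ring systems directly. No bond forms or breaks in this step, and start and end are drawn alike. On one side of the axis lies a benzene ring attached through C9, with a methoxy group on the carbon opposite C9. On the other side lies C4, part of the benzene half of a fused bicycle. The second half of that bicycle is a five-membered ring built from C7, O3, a carbonyl carbon, a nitrogen atom and the fusion carbon bonded to that nitrogen. An acetic acid chain hangs from the nitrogen, on the side of the bicycle away from C4. The step is a biaryl-type turn through the plane. Of the four atoms beside the axis, C7 belongs to a fused ring, C1 bears a hydrogen, C6 bears a methoxy group and C10 bears a hydrogen. The drawing leaves several matters open. Which atoms meet as the rings pass through a common plane? How far does the twist run between the minima? How close do the atoms on the two rims come to one another? Does the axis or the angle at C9 change on the way? Do start and end lie level? The shape comes first. At the saddle point C7 faces C10 and C1 faces C6. The twist of one ring against the other goes from about 50° in the first minimum to 0° in the transition structure and to about 50° in the second minimum. The torsion angle C7-C4-C9-C6 measures 180° at the saddle point. Two contacts belong to this passage. Where C7 passes C10, the nearest approach is O3···H10 at 2.02 Å. At the saddle point, where C1 meets C6, H1···O2 is down to 2.01 Å. The potential mimics ωB97M-V with def2-TZVPD. The axis and the angle beside it complete the picture. C4-C9 passes from 1.48 Å in the first minimum to 1.49 Å at the transition state and to 1.48 Å in the second minimum. The angle C4-C9-C10 reads 120° at the transition state, against 120° in the first minimum and 121° in the second minimum. The energies belong to the same three points. Gas-phase electronic energy is meant, counted from the starting minimum, unless said otherwise. The passage takes a 4.7 kcal/mol barrier in electronic energy and a barrier of 5.7 kcal/mol in free energy at 298 K, low modes after Grimme. The barrier rests on one starting conformer. End minus start comes to 0.1 kcal/mol in electronic energy, and the two count as level. In free energy at 298 K the end lies at 0.1 kcal/mol against the start. Only this passage was computed, not the one that brings C7 past C6.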